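Which bonds have to be made and broken in `C/C(Br)=[C:7]1\[CH2:6][C:9](=O)[O:3]1>>CC(Br)=[C:7]=[O:3].O=[C:9]=[CH2:6]`? Two bonds break, C6-C7 and C9-O3, and no pair of atoms that stands apart on the left becomes bonded on the right.

The step drawn here, read from left to right, is a [2+2] cycloreversion of a 4-alkylidene beta-lactone to two ketenes.

What is the molecule on the left? It is a single four-membered ring, a lactone with an exocyclic double bond. C9 is its carbonyl carbon, C6 is a methylene carbon, and O3 is the ring oxygen. Outside the ring, C7 carries a double bond to a carbon that bears a methyl group and a bromine atom.

What stands on the right? Two separate ketenes. One holds C7 and O3, and its end carbon bears the methyl group and the bromine atom. The other holds C6 and C9, with C6 as a bare methylene end.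

What becomes of the two ring bonds that stay? O3-C7 rises to a double bond. C6-C9 rises to a double bond as well.

In this class one molecule becomes two; for both reaction energies the reactant side's energy is taken off the product side's: a difference between the separate, relaxed molecules of the two sides; a single level serves throughout, B3LYP-D3(BJ)/def2-SVP in the gas phase, for geometries and harmonic frequencies too. This step's reaction energy is 32.3 kcal/mol in electronic energy and 27.5 kcal/mol with zero-point energy: a correction of -4.8 kcal/mol. Zero-point energy is what vibrations hold even at absolute zero; where one molecule splits, some of its vibrations turn into translation and rotation of the two parts, which takes from the product side's zero-point energy. Class aside, over 8,144 computed steps in which one molecule becomes two, none larger than 24 non-hydrogen atoms, the corrections have their median at -3.8 kcal/mol; -5.0 kcal/mol to -2.4 kcal/mol holds four in five; without a class to go by, the estimate is the electronic reaction energy less 3.8 kcal/mol, give or take 1.4 kcal/mol. -4.9 kcal/mol is the median correction of 54 counted steps of this one class; four in five of them lie from -5.3 kcal/mol to -4.5 kcal/mol; this step lies inside that range. On a further step of the class the estimate of the reaction energy with zero-point energy is its electronic reaction energy less 4.9 kcal/mol, give or take 0.4 kcal/mol, that range's farthest reach from its median; what the margin covers is the correction's spread, not the error of a reaction energy. Here the rule by the count of molecules yields 28.5 kcal/mol and the calculation 27.5 kcal/mol: a gap of 1.0 kcal/mol, inside that rule's margin of 1.4 kcal/mol. By the class's rule the estimate is 32.3 kcal/mol less 4.9 kcal/mol, or 27.4 kcal/mol: a gap of 0.1 kcal/mol to the computed 27.5 kcal/mol, inside that rule's margin of 0.4 kcal/mol; the nearer estimate is the class's.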